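For the ring closure `C[C:7](C)=[CH:2][C:5](O)=[C:8](N)N>>C[C:7]1(C)[CH:2]=[C:5](O)[C:8]1(N)N`, how high is the barrier, how long is the new bond C8-C7 at the transition state, and where along the path does that transition state lie?

The forecaster reasoned that a thermal four-electron electrocyclic closure would join the diene ends C7 and C8. The drawn structures give the bookkeeping. C8-C7 forms, C5-C8 and C7-C2 each drop to a single bond, and C5-C2 rises to a double bond, so a ring of four carbons closes with C2 and C5 as its alkene. C7 carries two methyl groups, C8 carries two amino groups and C5 carries a hydroxy group, and all of these stay in place on the ring.

The forecaster pictured the diene leaving a planar, extended form for a twisted one. It reasoned that the two ends would have to turn in a conrotatory sense as they approached each other. The forecaster expected the price of lost conjugation and of building the ring to be paid largely before the new sigma bond gave much back. It judged the closure of an open diene to a cyclobutene to be uphill, and it concluded that the transition state would look more like the ring than like the open chain. That would make the transition state late, and the forecaster expected the new bond to be short already at that point.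

The substituents were thought to change the details only. The forecaster reasoned that the amino groups would make C8 electron rich, which is probably mistaken, as they push pi density onto the far carbon, C5. It thought that the hydroxy group would weaken the pi bond between C5 and C8 and ease its rotation. The forecaster expected these donor effects to bring the barrier somewhat under that of a bare diene, and it judged that the demands of the twisting closure and of the ring would remain dominant.

Now the calculation. The path runs in one stage, and the structure at its top has a single imaginary frequency of 328i cm-1.

How high is the climb? Unless something else is named, an energy here is an electronic energy at ωB97M-V/def2-TZVP on geometries from B3LYP-D3(BJ)/def2-SVP in the gas phase, and a barrier is counted from the minimum at the reactant end of the path. With the saddle point and the minima on both sides kept as optimised at B3LYP-D3(BJ)/def2-SVP, the barrier in electronic energy above the minimum at the reactant end of the path in the gas phase comes to 41.0 kcal/mol at B3LYP-D3(BJ)/def2-SVP, 44.7 kcal/mol at M06-2X/def2-TZVP and 43.0 kcal/mol at ωB97M-V/def2-TZVP. The blind forecast of 38.0 kcal/mol for the barrier in electronic energy above the minimum at the reactant end of the path at ωB97M-V/def2-TZVP//B3LYP-D3(BJ)/def2-SVP in the gas phase lies 5.0 kcal/mol under the calculated value. The balance of the whole step comes out as a 7.8 kcal/mol reaction energy in electronic energy between the minima at the two ends of the path at ωB97M-V/def2-TZVP//B3LYP-D3(BJ)/def2-SVP in the gas phase.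

Next, the geometry of the new bond. The computed structures have C8-C7 measuring 1.62 Å at the product end of the path and C8-C7 measuring 2.26 Å at the transition state. The forecast of 2.10 Å for C8-C7 is 0.16 Å shorter than the calculated value.

How far has each bond travelled? The bond orders are of Wiberg's kind, in the IAO basis and the charges are IAO charges, at B3LYP-D3(BJ)/def2-SVP. The three bonds of the old chain appear as C5-C8 with a bond order of 1.18 at the transition state, C5-C2 with a bond order of 1.53 and C7-C2 with a bond order of 1.28. The new bond appears as C8-C7 with a bond order of 0.41, and C8-C7 has covered 42% of the way to its product bond order. The blind forecast that the transition state would be late does not hold: the transition state is central.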